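I start with the drawing, atom by atom. In `CO[C:4](C)=[C:8]=O`, C4 carries a methoxy group and a methyl group. C4 is double-bonded to C8. C8 has nothing else on it but a double-bonded oxygen. In `FC[CH:3]=[O:6]`, C3 is the carbonyl carbon and O6 is its oxygen. C3 carries one hydrogen and a fluoromethyl group. The fluorine is one carbon away from C3, so it stands off the reacting atoms.

Now the other end. The product `CO[C@:4]1(C)[C:8](=O)[O:6][C@@H:3]1CF` is drawn with a four-membered ring. Going round it, I meet C4, C8, O6 and C3. Two bonds form: C4-C3 and C8-O6. C4-C8 drops to a single bond. C3-O6 drops to a single bond as well. C8 keeps its other oxygen as a carbonyl.

What would one make of this from the structures alone? The forecaster reasoned that the methoxy group would make C4 a nucleophile, but mistook the cause: C4 owes its nucleophilic character to the ketene oxygen on C8. It reasoned that the fluoromethyl group would make C3 a good electrophile. The forecaster concluded that C4 would attack C3 and that C8-O6 would close only then. The forecaster reasoned that the second bond would still be long at the saddle. The forecaster judged that the transition state would be early because the first bond would control the barrier. It pictured a path in two stages through one saddle. The forecaster argued that the methoxy group and the fluoromethyl group should lower the barrier relative to the unsubstituted case.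

I leave the drawing and go to the calculation. Two conventions come next. Throughout, energies are given in electronic energy at B3LYP-D3(BJ)/def2-SVP in the gas phase, unless something else is named, and a barrier is counted from the complex of the two partners. For the bonds, the bond orders are of Wiberg's kind, in the IAO basis.

I pick the two atom pairs that must join, C4 with C3 and C8 with O6, and I check them on the climb. At 25% of the stretch of the path in which the bonds change the electronic energy at B3LYP-D3(BJ)/def2-SVP in the gas phase is 19.6 kcal/mol above the complex of the two partners, with C4-C3 at 2.62 Å (bond order 0.15), C8-O6 at 1.77 Å (0.41).

Next I want the top of the pass. Where is it? The transition state lies at 32% of the stretch of the path in which the bonds change. How high is it? The calculation arrives at a barrier in electronic energy above the complex of the two partners at B3LYP-D3(BJ)/def2-SVP in the gas phase that comes to 20.5 kcal/mol. Beside it I set a barrier in electronic energy above the complex of the two partners at ωB97M-V/def2-TZVP//B3LYP-D3(BJ)/def2-SVP in the gas phase that comes to 24.4 kcal/mol. On the height, the blind forecast of 22.0 kcal/mol for the barrier in electronic energy above the complex of the two partners at B3LYP-D3(BJ)/def2-SVP in the gas phase was 1.5 kcal/mol too high, which counts as a hit. For the place of the saddle, the blind forecast that the transition state would be early holds: judged by how far the bond changes have come, the transition state is early.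

Do the two new bonds change together or one after the other? I take each bond in turn. C8-O6 reaches half of its change at 30% of the stretch of the path in which the bonds change. C4-C3 reaches half of its change at 50% of that stretch. I also check the saddle itself. At the transition state, C8-O6 is further along than C4-C3. So C8-O6, which the forecaster expected would still be long there, has closed further than forecast. As for the sequence of the two bonds, the blind forecast that C4-C3 would change before C8-O6 along the path has the numbers leaning against it: they put C8-O6 ahead, though not by enough on every measure for a firm call.

One stop remains, and I go to the product end of the stretch. I look at the same two atom pairs there. At 98% of the stretch of the path in which the bonds change the electronic energy at B3LYP-D3(BJ)/def2-SVP in the gas phase is 11.7 kcal/mol below the complex of the two partners, with C4-C3 at 1.64 Å (bond order 0.90), C8-O6 at 1.37 Å (1.01). Concerning the overall shape, the blind forecast that the path would run in two stages does not hold: the path has a single stage.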